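Two bonds have to change in `C[N+:1](=[CH2:4])[CH-:10][C:7](C1CC1)=[C:8](C)[CH3:9]>>C[N:1]([CH3:4])/[CH:10]=[C:7](/C1CC1)[C:8](C)=[CH2:9]`: H9-C9 breaks and H9-C4 forms. H9 leaves C9, a methyl carbon on C8, and lands on C4, the methylene carbon on N1. The step drawn here, read from left to right, is a [1,6] shift of hydrogen from a methyl group, cis to the dipole on the far carbon of the vinyl group, to the methylene end of a vinyl azomethine ylide, giving an N-methyl-1-aminodiene. In the same step, N1-C4 drops to a single bond, C7-C10 rises to a double bond, C8-C7 drops to a single bond and C9-C8 rises to a double bond. The drawing of the reactant carries a positive charge on N1 and a negative charge on C10, and the drawing of the product carries neither.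

As a synthetic chemist, I want one figure for the barrier, yet one saddle point can be quoted in several ways. How high is the barrier to this shift? What becomes of that figure as the count moves from bare electronic energy through zero-point energy and enthalpy to free energy? From which minimum does the count start?

For the first figure, what follows is electronic energy at ωB97M-V/def2-TZVP on geometries from B3LYP-D3(BJ)/def2-SVP in the gas phase, with each barrier counted from the reactant at its lowest located minimum, wherever nothing else is named. The hydrogen transfer costs a 6.7 kcal/mol barrier at ωB97M-V/def2-TZVP//B3LYP-D3(BJ)/def2-SVP in the gas phase, in electronic energy, above the reactant at its lowest located minimum.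

With zero-point energy in the count, the climb comes to a 5.1 kcal/mol barrier at ωB97M-V/def2-TZVP//B3LYP-D3(BJ)/def2-SVP in the gas phase, in electronic energy with zero-point energy, above the reactant at its lowest located minimum. At B3LYP-D3(BJ)/def2-SVP in the gas phase, electronic energy with zero-point energy in place of electronic energy lowers the barrier, counted from the reactant at its lowest located minimum, by 1.6 kcal/mol.

Enthalpy comes next, with a 4.3 kcal/mol barrier at ωB97M-V/def2-TZVP//B3LYP-D3(BJ)/def2-SVP in the gas phase, in enthalpy, above the reactant at its lowest located minimum. At B3LYP-D3(BJ)/def2-SVP in the gas phase, enthalpy in place of electronic energy lowers the barrier, counted from the reactant at its lowest located minimum, by 2.4 kcal/mol.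

Harmonic free energy gives a 6.3 kcal/mol barrier at ωB97M-V/def2-TZVP//B3LYP-D3(BJ)/def2-SVP in the gas phase, in free energy (harmonic, 1 atm), above the reactant at its lowest located minimum. At B3LYP-D3(BJ)/def2-SVP in the gas phase, free energy (harmonic, 1 atm) in place of electronic energy moves the barrier, counted from the reactant at its lowest located minimum, by 0.4 kcal/mol: the two values count as about the same.

The treatment of low modes after Grimme gives each vibration an entropy between that of a harmonic oscillator and that of a free rotor, closer to the rotor the softer the vibration, while zero-point energy and enthalpy stay harmonic. With that treatment, the climb stands at a 5.9 kcal/mol barrier at ωB97M-V/def2-TZVP//B3LYP-D3(BJ)/def2-SVP in the gas phase, in free energy (low modes after Grimme, 1 atm), above the reactant at its lowest located minimum. At B3LYP-D3(BJ)/def2-SVP in the gas phase, free energy (low modes after Grimme, 1 atm) in place of electronic energy moves the barrier, counted from the reactant at its lowest located minimum, by 0.8 kcal/mol: the two values count as about the same.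

The standard state is the last choice on this list of energies. Harmonic free energy on that footing gives a 6.3 kcal/mol barrier at ωB97M-V/def2-TZVP//B3LYP-D3(BJ)/def2-SVP in the gas phase, in free energy (harmonic, 1 M), above the reactant at its lowest located minimum. With low modes after Grimme, the same choice gives a 5.9 kcal/mol barrier at ωB97M-V/def2-TZVP//B3LYP-D3(BJ)/def2-SVP in the gas phase, in free energy (low modes after Grimme, 1 M), above the reactant at its lowest located minimum.

One molecule reacts here, with two partners nowhere in the drawing. From where, then, is the count made? Counting from the minimum at the reactant end of the path gives a 6.7 kcal/mol barrier at ωB97M-V/def2-TZVP//B3LYP-D3(BJ)/def2-SVP in the gas phase, in electronic energy, above the minimum at the reactant end of the path.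

Now to where the step leads. The step has a reaction energy of -22.5 kcal/mol at B3LYP-D3(BJ)/def2-SVP in the gas phase, in electronic energy, between the minima at the two ends of the path. The path shows a reaction energy of -26.0 kcal/mol at ωB97M-V/def2-TZVP//B3LYP-D3(BJ)/def2-SVP in the gas phase, in electronic energy, between the minima at the two ends of the path.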